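`[CoH:4]<-1(<-[C-]#[O+])(<-[CH2:3]=[CH:1]1CN1C(/C(SC1=S)=C/c1ccc2c(c1)nsn2)=O)(<-[C-]#[O+])<-[P:5](c1ccccc1)(c1ccccc1)c1ccccc1`

We begin with what survives the step: the rhodanine ring with its thione and carbonyl, the arylidene on that ring ending in a benzothiadiazole, and the methylene tying C1 to the ring nitrogen all stay put. Here is the step on our board, a cobalt hydride holding an allyl rhodanine side-on: `[CoH:4]<-1(<-[C-]#[O+])(<-[CH2:3]=[CH:1]1CN1C(/C(SC1=S)=C/c1ccc2c(c1)nsn2)=O)(<-[C-]#[O+])<-[P:5](c1ccccc1)(c1ccccc1)c1ccccc1>>[Co:4](<-[P:5](c1ccccc1)(c1ccccc1)c1ccccc1)(<-[C-]#[O+])([C@@H:1](CN1C(S/C(=C\c2ccc3c(nsn3)c2)C1=O)=S)[CH3:3])<-[C-]#[O+]`. An arrow in the drawing marks a ligand atom that lends electrons to the metal, and arrows from neighbouring carbons stand together for one side-on hold. What happens here is a hydride shift from cobalt to the end carbon of a bound alkene. C3-H4 forms while Co4-H4 and Co4-C3 turn into an agostic contact. Alongside H4 and the side-on alkene C1-C3, the ligands of Co4 at the start include triphenylphosphine and two carbon monoxide ligands. On the far side of the drawing we see C1 bonded to Co4, to the methylene and to C3, now a methyl group. The drawing leaves it out, but at the end H4 and C3 are still held by Co4, an agostic contact. The alkene starts lined up with the bond from Co4 to H4. On Co4, P5 starts beside H4, and at the end it still stands beside H4. One arrangement of the ligands was computed, and no other reactive group of the molecule was tried. OrbMol v2 (a neural network potential) yielded both geometries and energies; OrbMol v2 was fitted to ωB97M-V/def2-TZVPD, and a small network trained at that level on like steps corrected energies and geometries alike. All three points were calculated with paired spins, as a singlet. Zero-point energy is missing from the electronic energies, while a hydrogen moves in this step.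

The forecaster had the drawing, the kind of step, the method and a note on the starting form, but no number. The forecaster reasoned that the metal began with a full electron count and that insertion would strip away a donor site, leaving an electron-poor alkyl propped up only by a weak agostic contact. It judged that the new carbon-hydrogen bond and the metal-carbon bond had to pay for the lost metal-hydride bond and the lost alkene hold. It expected little reorganisation and an easy hydrogen shift, the bonding orbital of hydrogen being nondirectional, and it settled on a fairly gentle barrier. It reasoned that the phosphine enriched the metal, strengthening the alkene hold and adding some cost, while placing the metal on the substituted carbon added crowding. It judged that the nitrogen substituent helped the metal-carbon bond a little and that the distant heteroaryl group hardly mattered. It expected a roughly thermoneutral step, tipped uphill by an electron-poor, branched product, with the hydrogen bridging at the transition state and still nearer the metal.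

Energies are gas-phase electronic energy, counted from the first minimum. We find a 5.4 kcal/mol barrier. The barrier is that of a single initial conformer. On the barrier the forecaster named 10.0 kcal/mol, which is 4.6 kcal/mol too high. The second minimum sits 5.2 kcal/mol below the first, which leaves a barrier that comes to 10.6 kcal/mol for the way back. The guess of 2.0 kcal/mol for end minus start turned out 7.2 kcal/mol too high.

We follow H4 next. C3-H4 moves from 1.65 Å at the top to 1.16 Å at the finish. For C3-H4 in the transition state the guess, 1.65 Å, equals what was computed. At the top Co4-H4 stands at 1.49 Å; it is 1.50 Å at the outset and 1.75 Å at the finish. The guess for Co4-H4 in the transition state, 1.53 Å, ended up 0.04 Å too long. Then we turn to the carbons. Co4-C3 measures 2.09 Å at the top, against 2.07 Å at the outset and 2.21 Å at the finish. C1-C3 is 1.39 Å at the outset, 1.41 Å at the top and 1.50 Å at the finish, and Co4-C1 is 2.06 Å at the top and 1.96 Å at the finish. Co4-P5 moves from 2.18 Å through 2.23 Å at the top to 2.25 Å. The angle C1-Co4-H4 measures 88° at the top. The calculation did not choose which carbon ends on cobalt; the drawing set it.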